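The diazo compound `CC(=O)[CH:2]=[N+:4]=[N-:5]` meets the alkyne `[CH:3]#[C:7]COC`. In the diazo compound, C2 carries an acetyl group and one hydrogen atom and is bonded to N4, which is bonded in turn to the terminal N5; N4 bears the formal positive charge and N5 the formal negative charge. In the alkyne, the triple bond joins C3, which carries only hydrogen, to C7, which carries the methoxymethyl group. C2 and N5 are the two ends of the chain, C3 and C7 are the two ends of the triple bond, and two pairings are possible.

The substituted carbon at nitrogen path is drawn as `CC(=O)[CH:2]=[N+:4]=[N-:5].COC[C:7]#[CH:3]>>COC[C:7]1=[CH:3][C@H:2](C(C)=O)[N:4]=[N:5]1`, where C2-C3 and N5-C7 form. The substituted carbon at carbon path is drawn as `CC(=O)[CH:2]=[N+:4]=[N-:5].COC[C:7]#[CH:3]>>COC[C:7]1=[CH:3][N:5]=[N:4][C@H:2]1C(C)=O`, where C2-C7 and N5-C3 form. Two bonds form on each path, and each product holds a ring of five atoms. In both products as drawn, C2-N4 drops to a single bond and the triple bond between C3 and C7 becomes a double bond. The acetyl group stays on C2 and the methoxymethyl group stays on C7. On the substituted carbon at carbon path these two carbons end up bonded to each other; on the other path C3 stands between them.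

The forecaster reasoned that C2 would be the nucleophilic end of the diazo unit and N5 the electrophilic end. The forecaster judged that C3 would be the more exposed and more electrophilic carbon of the alkyne. The forecaster argued that the substituted carbon at carbon path would place the acetyl and methoxymethyl groups on adjacent forming centres, and that it would lose the matching of the larger orbital coefficients. The forecaster thought that the methoxymethyl group would be neither a strong donor nor a strong acceptor, and that the bias between the paths would stay moderate. The forecaster expected that the substituted carbon at nitrogen path would have the lower barrier, and it guessed a value for the gap between the two.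

Energies are given in electronic energy at ωB97M-V/def2-TZVP//B3LYP-D3(BJ)/def2-SVP in the gas phase and a barrier is counted from the separated molecules, unless something else is named. On the order of the two paths, the blind forecast that the substituted carbon at nitrogen path would have the lower barrier holds: the barrier in electronic energy above the separated molecules at ωB97M-V/def2-TZVP//B3LYP-D3(BJ)/def2-SVP in the gas phase on the substituted carbon at nitrogen path, 16.6 kcal/mol, is lower than that on the substituted carbon at carbon path, 17.7 kcal/mol. The blind forecast of 2.5 kcal/mol for the gap by which the substituted carbon at nitrogen path would lie below the other, both barriers taken in electronic energy above the separated molecules at ωB97M-V/def2-TZVP//B3LYP-D3(BJ)/def2-SVP in the gas phase, came out 1.4 kcal/mol too large, which counts as a hit.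

Next come the geometries. The reacting atoms form a ring of five atoms at both transition states, and both are s-trans: the oxygen of the non-reacting carbonyl group on C2 lies on the side of its bond to C2 away from the double bond C2-N4. For the new contacts, the calculation finds 2.19 Å for C2-C3 and 2.29 Å for N5-C7 at the transition state of the substituted carbon at nitrogen path. The rival geometry has 2.27 Å for C2-C7 and 2.19 Å for N5-C3 at the transition state of the substituted carbon at carbon path.

The bond orders are of Wiberg's kind, in the IAO basis, at B3LYP-D3(BJ)/def2-SVP. In these terms, how far have the new bonds come? C2-C3 stands at 32% of its change in bond order at the transition state of the substituted carbon at nitrogen path, while N5-C7 stands at 24% of its change in bond order. C2-C7 stands at 29% of its change in bond order at the transition state of the substituted carbon at carbon path, and N5-C3 stands at 28% of its change in bond order. Read as a pair, at the transition state of the substituted carbon at carbon path, C2-C7 and N5-C3 are about equally far along. As for the position along the reaction coordinate, the transition state is early in both paths.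

The substituted carbon at nitrogen path is favoured over the substituted carbon at carbon path, of the paths computed: the barrier in electronic energy above the separated molecules at ωB97M-V/def2-TZVP//B3LYP-D3(BJ)/def2-SVP in the gas phase of the substituted carbon at carbon path lies 1.1 kcal/mol above that of the substituted carbon at nitrogen path. The two products differ in where the acetyl and methoxymethyl groups stand on the ring, and for them the reaction energy in electronic energy between the separate, relaxed molecules of the two sides at ωB97M-V/def2-TZVP//B3LYP-D3(BJ)/def2-SVP in the gas phase on the substituted carbon at nitrogen path, -50.2 kcal/mol, and that on the substituted carbon at carbon path, -51.0 kcal/mol, are about the same. A second pair of barriers comes from the geometry step, and here the barrier in electronic energy above the separated molecules at B3LYP-D3(BJ)/def2-SVP in the gas phase on the substituted carbon at nitrogen path, 13.0 kcal/mol, and that on the substituted carbon at carbon path, 13.5 kcal/mol, are about the same.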